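A: Two bonds have to break in `CO[C:7]1=[CH:8][CH2:1][S:5](=O)(=O)[C:4]1(C)C>>CO[C:7]([CH:8]=[CH2:1])=[C:4](C)C.O=[S:5]=O`: C1-S5 and C4-S5. In the same step C1-C8 rises to a double bond, C7-C4 rises to a double bond, and C8-C7 drops to a single bond.

B: Where do those atoms sit in the reactant?

A: The ring has five atoms: S5, C1, C8, C7 and C4. S5 carries two oxygens, C4 carries two methyl groups, and C7 carries the methoxy group. C7 and C8 share the ring's double bond.

B: And what comes apart?

A: S5 departs with both its oxygens as `O=S=O`, and C1, C8, C7 and C4 remain as the chain of the diene `C=CC(OC)=C(C)C`.

The step drawn here, read from left to right, is a cheletropic loss of sulfur dioxide from a 3-sulfolene to a diene.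

B: Which geometries do we have for this step?

A: The saddle point and the minima on both sides were optimised at B3LYP-D3(BJ)/def2-SVP. Every other level here is a single point on those geometries.

B: Then what is open?

A: Two questions. How high is the saddle point above the reactant? And how far does that number differ from one level to the next?

B: Take the differences before the barriers themselves.

A: For what comes next, here the level is B3LYP-D3(BJ)/def2-SVP in the gas phase, energies are told in electronic energy and a barrier is measured from the reactant at its lowest located minimum, save where something else is named.

B: Begin with B3LYP/def2-SVP.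

A: Set against B3LYP-D3(BJ)/def2-SVP, B3LYP/def2-SVP//B3LYP-D3(BJ)/def2-SVP moves the barrier, counted from the reactant at its lowest located minimum, by 0.1 kcal/mol: the two values count as about the same; both barriers are in electronic energy in the gas phase.

B: And B3LYP/6-31G(d)?

A: Set against B3LYP-D3(BJ)/def2-SVP, B3LYP/6-31G(d)//B3LYP-D3(BJ)/def2-SVP raises the barrier, counted from the reactant at its lowest located minimum, by 2.5 kcal/mol; both barriers are in electronic energy in the gas phase.

B: Then ωB97X-D/def2-TZVP, the third of the other levels?

A: Set against B3LYP-D3(BJ)/def2-SVP, ωB97X-D/def2-TZVP//B3LYP-D3(BJ)/def2-SVP raises the barrier, counted from the reactant at its lowest located minimum, by 14.2 kcal/mol; both barriers are in electronic energy in the gas phase.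

B: Now the barriers, in that same order, starting from the geometry's own level.

A: The calculation gives a 22.2 kcal/mol barrier in electronic energy above the reactant at its lowest located minimum at B3LYP-D3(BJ)/def2-SVP in the gas phase. The next single point comes to a 22.3 kcal/mol barrier in electronic energy above the reactant at its lowest located minimum at B3LYP/def2-SVP//B3LYP-D3(BJ)/def2-SVP in the gas phase. After it stands a 24.7 kcal/mol barrier in electronic energy above the reactant at its lowest located minimum at B3LYP/6-31G(d)//B3LYP-D3(BJ)/def2-SVP in the gas phase. The third single point yields a 36.4 kcal/mol barrier in electronic energy above the reactant at its lowest located minimum at ωB97X-D/def2-TZVP//B3LYP-D3(BJ)/def2-SVP in the gas phase.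

B: And the other end of the path, the two products against the reactant?

A: The geometry's own level yields a reaction energy of 15.2 kcal/mol in electronic energy between the separate, relaxed molecules of the two sides at B3LYP-D3(BJ)/def2-SVP in the gas phase. Computed at the next level, the step has a reaction energy of 6.5 kcal/mol in electronic energy between the separate, relaxed molecules of the two sides at B3LYP/def2-SVP//B3LYP-D3(BJ)/def2-SVP in the gas phase. Next comes a reaction energy of 8.5 kcal/mol in electronic energy between the separate, relaxed molecules of the two sides at B3LYP/6-31G(d)//B3LYP-D3(BJ)/def2-SVP in the gas phase. Finally, the step has a reaction energy of 21.8 kcal/mol in electronic energy between the separate, relaxed molecules of the two sides at ωB97X-D/def2-TZVP//B3LYP-D3(BJ)/def2-SVP in the gas phase.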